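Which bonds change in the step `c1coc([C:7]([C:1]2=[C:2]([CH3:5])CCC2)=[O:8])c1>>c1coc(/[C:7](=[C:1]2\CCC[C:2]2=[CH2:5])[OH:8])c1`, and what barrier does it carry?

In the reactant `[CH3:5][C:2]1=[C:1]([C:7](=[O:8])c2ccco2)CCC1`, the methyl carbon C5 is bonded to the ring carbon C2, and C2 is joined by a double bond to the ring carbon C1, which bears the carbonyl carbon C7. As drawn, from left to right, this step is a [1,5] sigmatropic shift of hydrogen from a methyl group, cis to the carbonyl group, to the oxygen of an enone or enal, giving a dienol.

The reactant is a ketone. Its carbonyl carbon C7 carries the oxygen O8, the alkene carbon C1 and a furan ring, attached through the carbon next to the furan oxygen. The ring that holds the alkene has five members, and three of them are methylene groups. The hydrogen H5 is one of the three hydrogens of the methyl group. The reacting atoms form one chain, running from H5 through C5, C2, C1 and C7 to O8.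

In the product `[CH2:5]=[C:2]1CCC/[C:1]1=[C:7](/[OH:8])c1ccco1`, H5-O8 forms, and O8 now bears a hydroxyl hydrogen. H5-C5 breaks, and C5 is now a methylene end. C5-C2 rises to a double bond that lies outside the ring. C1-C7 also rises to a double bond outside the ring, and C7 now bears the hydroxyl group and the furan ring. C2-C1 and C7-O8 each drop to a single bond.

The two barriers are taken from the reactant at its lowest located minimum; one level serves throughout, B3LYP-D3(BJ)/def2-SVP, for geometries and harmonic frequencies too; free energies are for an ideal gas at 1 atm, 298.15 K; in this class one molecule passes through the saddle point. To the electronic barrier are added the changes in zero-point energy and thermal enthalpy and the entropy term, which is minus the temperature times the change in entropy. This step's correction, -1.4 kcal/mol, is the barrier in free energy, 27.1 kcal/mol, less the electronic barrier, 28.5 kcal/mol. The median of the corrections over 225 counted steps of this class is -1.6 kcal/mol; between -2.0 kcal/mol and -1.2 kcal/mol lie four of five; the step told here lies inside that range. For a further step of the class: its electronic barrier less 1.6 kcal/mol, margin 0.4 kcal/mol: enough in at least four of five counted steps. Applied here the rule yields 26.9 kcal/mol, the calculation 27.1 kcal/mol; that leaves 0.2 kcal/mol, which is inside the margin.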